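`C/[CH:1]=[CH:3]/[CH:2]=[CH2:4].C/[CH:7]=[CH:9]/C=O`

Before any number is quoted, what has to happen? C4-C7 forms and C1-C9 forms, joining the diene `[CH2:4]=[CH:2]/[CH:3]=[CH:1]/C` to the alkene carbons of `C/[CH:7]=[CH:9]/C=O`. C4-C2, C3-C1 and C7-C9 each drop to a single bond, while C2-C3 rises to a double bond. The product `C[C@@H]1C=CC[C@@H](C)[C@@H]1C=O` holds a ring of six atoms as drawn. At the transition state the reacting atoms form a ring of six, endo, with the diene s-cis.

How high is the barrier of this step? That question has no meaning until a convention is fixed. For everything below, the level is ωB97M-V/def2-TZVP//B3LYP-D3(BJ)/def2-SVP in the gas phase and the energies are given in electronic energy, unless something else is named; a barrier is counted from the separated molecules. Under that convention the saddle point stands at a barrier of 18.6 kcal/mol in electronic energy above the separated molecules at ωB97M-V/def2-TZVP//B3LYP-D3(BJ)/def2-SVP in the gas phase.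

Is the bare electronic energy the whole account? Zero-point energy is the vibrational energy that a molecule keeps even in its ground vibrational state. With that term included, the computed value is a barrier of 20.8 kcal/mol in electronic energy with zero-point energy above the separated molecules at ωB97M-V/def2-TZVP//B3LYP-D3(BJ)/def2-SVP in the gas phase. What does the thermal correction do next? The same saddle point then shows a barrier of 19.7 kcal/mol in enthalpy above the separated molecules at ωB97M-V/def2-TZVP//B3LYP-D3(BJ)/def2-SVP in the gas phase.

And the free energy, for two molecules that become one? The calculation finds a barrier of 34.2 kcal/mol in free energy (harmonic, 1 atm) above the separated molecules at ωB97M-V/def2-TZVP//B3LYP-D3(BJ)/def2-SVP in the gas phase. Does the handling of the low vibrations matter? Treated the other way, they lead to a barrier of 34.5 kcal/mol in free energy (low modes after Grimme, 1 atm) above the separated molecules at ωB97M-V/def2-TZVP//B3LYP-D3(BJ)/def2-SVP in the gas phase. Which standard state is meant? Changing it in the harmonic treatment leaves a barrier of 32.3 kcal/mol in free energy (harmonic, 1 M) above the separated molecules at ωB97M-V/def2-TZVP//B3LYP-D3(BJ)/def2-SVP in the gas phase.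

One thing is still open: from where is the count taken? The two partners can meet in a complex ahead of the saddle point, and that complex is a starting point of its own. Counted from there, the step has a barrier of 17.9 kcal/mol in electronic energy above the complex of the two partners at ωB97M-V/def2-TZVP//B3LYP-D3(BJ)/def2-SVP in the gas phase. In free energy the corresponding figure is a barrier of 22.8 kcal/mol in free energy (harmonic, 1 M) above the complex of the two partners at ωB97M-V/def2-TZVP//B3LYP-D3(BJ)/def2-SVP in the gas phase.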